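`[CH:5]#[N+:7][O-:1].C/[CH:8]=[N:2]/C>>C[C@@H:8]1[O:1][N:7]=[CH:5][N:2]1C`

`FC(F)(F)[C:5]#[N+:7][O-:1].C/[CH:8]=[N:2]/C>>C[C@@H:8]1[O:1][N:7]=[C:5](C(F)(F)F)[N:2]1C`

Each of the two reactions drawn here, read from left to right, is a 1,3-dipolar cycloaddition of a nitrile oxide to an imine.

Single change between the two drawings: the substituent on C5, a hydrogen atom in the hydrogen member, a trifluoromethyl group in the trifluoromethyl member. C5 is itself a reacting atom, one that gains a bond, so the changed group sits directly on an atom of the new ring.

Now the molecules. In both members the left-hand partner is the nitrile oxide: C5 triply bonded to N7, N7 singly bonded to O1, a formal positive charge on N7, a formal negative charge on O1. The other partner is one and the same imine in both members: C8 doubly bonded to N2, with a methyl group and a hydrogen atom on C8 and a methyl group on N2.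

Two bonds form, the same two in both members: C5-N2 and O1-C8. Nothing drawn breaks outright. C5-N7 goes from triple to double, and N2-C8 drops to a single bond. Each product is a neutral five-membered ring running O1, N7, C5, N2, C8 and back to O1. N2 keeps its methyl group, C8 keeps its methyl group and hydrogen atom and is drawn as a stereocentre, and C5 keeps the group that differs.

Gaps of 1.0 kcal/mol or less are left uncalled; the geometries come from B3LYP-D3(BJ)/def2-SVP for both levels; all barriers here are electronic energies in the gas phase; either member's barrier starts from the separated molecules. The hydrogen member comes to a barrier of 14.4 kcal/mol at B3LYP/def2-SVP, the trifluoromethyl member to one of 8.5 kcal/mol, a gap of 5.9 kcal/mol with the trifluoromethyl member as the lower. At B3LYP-D3(BJ)/def2-SVP one finds a barrier of 9.1 kcal/mol for the hydrogen member and of 2.1 kcal/mol for the trifluoromethyl member; between the two lies a gap of 7.0 kcal/mol, the trifluoromethyl member being the lower. The hydrogen member's barrier moves by -5.3 kcal/mol from B3LYP/def2-SVP to B3LYP-D3(BJ)/def2-SVP, the trifluoromethyl member's by -6.4 kcal/mol; the gap between the two, counted as the trifluoromethyl member's barrier less the hydrogen member's, changes from -5.9 kcal/mol to -7.0 kcal/mol, by 1.1 kcal/mol. With 70 pairs of 61 reactions of this class counted, barriers move by 7.5 kcal/mol in the median, gaps by 1.1 kcal/mol, each taken without its sign; in eight of ten pairs the gap moves by 1.8 kcal/mol at most; where the gap is called at B3LYP/def2-SVP, in 50 pairs, the order holds at B3LYP-D3(BJ)/def2-SVP in 47, turns in none and is too close to call in 3; this pair is one of those counted. Where a further pair of the class comes in, the gap at B3LYP/def2-SVP stands for the gap at B3LYP-D3(BJ)/def2-SVP, give or take 1.8 kcal/mol in eight cases of ten; a barrier by itself moves by 7.5 kcal/mol in the median, at least twice as far as a gap (1.1 kcal/mol); the 1.8 kcal/mol comes from the spread of the gaps' moves and holds nothing of the error of either level. The gap of this pair moves by 1.1 kcal/mol, which lies within the 1.8 kcal/mol of eight in ten; the pair's order holds: the trifluoromethyl member has the lower barrier at B3LYP/def2-SVP and at B3LYP-D3(BJ)/def2-SVP.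

How often such an estimate holds was counted on some computed cases of the class; for further cases it may hold less often.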